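Colleague, the same atoms and the same bonds stand on both sides of this step, and one drawing serves for both ends: `c1(F)cc[c:10]([F:1])[c:3](-[c:11]2[n:4](c(n[cH:7]2)Cl)-[c:9]2ccc(c[cH:6]2)Cl)[cH:5]1`. A benzene ring carrying two fluorines is bonded through C3 to C11 of an imidazole ring. That imidazole has a chlorine on the carbon between its two nitrogens, and N4 carries a second benzene ring, joined through N4-C9, with a chlorine across that ring from C9. OrbMol v2 (a neural network potential) gave structures and energies. The bond that concerns us in this note is C3-C11, the link between the fluorinated ring and the imidazole. No bond forms or breaks: this is the passage of two joined aromatic rings through a common plane. On a drawing like this I start with the ring edges that meet during the turn. Of the four atoms beside the axis, C10 bears a fluorine, C5 bears a hydrogen, N4 bears an aryl ring and C7 bears a hydrogen.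

The drawing leaves several things open, and I put them to you as questions. What angle do the two ring planes keep at rest, and do they ever line up? Which edge of the fluorinated ring passes which edge of the imidazole? With a fluorine on one side and an aryl ring on the other, what gets near what at the top of the path? Does the link itself stretch? Does the ring on N4 stay still while its neighbour goes by? And how much energy does the whole passage ask for?

Here is the shape at the three points. The angle between the two ring planes goes from about 40° before the turn to 0° at the saddle and to about 40° after the turn. The torsion angle C10-C3-C11-N4 is 180° at the saddle. At the transition state C10 faces C7 and C5 faces N4. On the edge where C10 faces C7, the closest contact at the transition state is F1···H7 at 2.19 Å. At the saddle point, where C5 meets N4, H5···C9 is down to 2.32 Å. C9 is the carbon of the chlorinated ring bonded to N4. At the transition state the angle C3-C11-N4 comes to 125°; it is 123° before the turn and 123° after the turn. C3-C11 stays at 1.47 Å throughout. The group joined through N4-C9 turns as well.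

Now the energies. Numbers mean gas-phase electronic energy, measured from the starting minimum, if nothing else is said. Going over the saddle point takes a 2.4 kcal/mol barrier in electronic energy, and the same passage carries a barrier of 3.2 kcal/mol in free energy at 298 K, low modes after Grimme. The path was followed from one initial conformer. The end lies at 0.0 kcal/mol in electronic energy against the start, which counts as level. In free energy at 298 K the end lies at 0.0 kcal/mol against the start. The potential approximates ωB97M-V in def2-TZVPD. One last line for your notes on this compound. The passage with C10 facing N4 was not computed.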